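In `CO/[C:4](=[N:6]\C)[N-:7][N+:2]#[C:9]C1CCCC1>>CO[c:4]1[n:6](C)[c:9](C2CCCC2)[n:2][n:7]1`, C9 carries a cyclopentyl ring and, as drawn, a triple bond to N2. At the other end of the chain, N6 carries a methyl group and a double bond to C4, and C4 in turn holds a methoxy group and a single bond to N7. The formal negative charge stands on N7 and the formal positive charge on the neighbouring N2. The chain runs from C9 through N2, N7 and C4 to N6, so one new bond between its ends closes a ring. As drawn, from left to right, this step is a ring closure of an N-imidoyl nitrile imine to a 4H-1,2,4-triazole.

The new bond is C9-N6. The product carries a five-membered ring holding three nitrogen atoms, with the methoxy group, the methyl group and the cyclopentyl ring still in place on it.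

What, then, is the barrier to this closure? One saddle point stands behind the answer, yet the figure quoted for it depends on choices. Which kind of energy is meant, and how far does the number move from one kind to the next? How far does it move between levels of theory on the same geometries?

To fix the terms, what follows is electronic energy at ωB97M-V/def2-TZVP on geometries from B3LYP-D3(BJ)/def2-SVP in the gas phase, with each barrier counted from the reactant at its lowest located minimum, wherever nothing else is named. For the closure of C9-N6, the calculation finds a 4.2 kcal/mol barrier at ωB97M-V/def2-TZVP//B3LYP-D3(BJ)/def2-SVP in the gas phase, in electronic energy, above the reactant at its lowest located minimum.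

This bare electronic figure is the starting point for the other kinds of energy. Zero-point energy comes in next, and with it the step has a 3.8 kcal/mol barrier at ωB97M-V/def2-TZVP//B3LYP-D3(BJ)/def2-SVP in the gas phase, in electronic energy with zero-point energy, above the reactant at its lowest located minimum. Enthalpy is the following kind, and here the step shows a 3.3 kcal/mol barrier at ωB97M-V/def2-TZVP//B3LYP-D3(BJ)/def2-SVP in the gas phase, in enthalpy, above the reactant at its lowest located minimum. Free energy comes after that, and the harmonic treatment gives a 4.8 kcal/mol barrier at ωB97M-V/def2-TZVP//B3LYP-D3(BJ)/def2-SVP in the gas phase, in free energy (harmonic, 1 atm), above the reactant at its lowest located minimum.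

The treatment of low modes after Grimme gives each vibration an entropy between that of a harmonic oscillator and that of a free rotor, the closer to the rotor the softer the vibration, and it leaves zero-point energy and enthalpy harmonic. With that treatment the step has a 4.5 kcal/mol barrier at ωB97M-V/def2-TZVP//B3LYP-D3(BJ)/def2-SVP in the gas phase, in free energy (low modes after Grimme, 1 atm), above the reactant at its lowest located minimum. A change of standard state comes last: the harmonic treatment then gives a 4.8 kcal/mol barrier at ωB97M-V/def2-TZVP//B3LYP-D3(BJ)/def2-SVP in the gas phase, in free energy (harmonic, 1 M), above the reactant at its lowest located minimum, and the treatment of low modes gives a 4.5 kcal/mol barrier at ωB97M-V/def2-TZVP//B3LYP-D3(BJ)/def2-SVP in the gas phase, in free energy (low modes after Grimme, 1 M), above the reactant at its lowest located minimum. The same passage can be traced at the level of the geometries, where going from electronic energy to free energy (low modes after Grimme, 1 M) at B3LYP-D3(BJ)/def2-SVP in the gas phase moves the barrier, counted from the reactant at its lowest located minimum, by 0.3 kcal/mol: the two values count as about the same.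

Now the electronic energy again, on unchanged geometries: the barrier in electronic energy above the reactant at its lowest located minimum in the gas phase, always with the saddle point and the minima on both sides as optimised at B3LYP-D3(BJ)/def2-SVP, comes to 6.0 kcal/mol at B3LYP-D3(BJ)/def2-SVP, 5.4 kcal/mol at B3LYP-D3(BJ)/def2-TZVP, 6.1 kcal/mol at PBE0-D3(BJ)/def2-SVP, 5.7 kcal/mol at ωB97X-D/def2-SVP and 4.2 kcal/mol at ωB97M-V/def2-TZVP. Taking the basis set alone, set against B3LYP-D3(BJ)/def2-SVP, B3LYP-D3(BJ)/def2-TZVP//B3LYP-D3(BJ)/def2-SVP moves the barrier, counted from the reactant at its lowest located minimum, by 0.6 kcal/mol: the two values count as about the same; both barriers are in electronic energy in the gas phase. Keeping the basis set and taking another functional, set against B3LYP-D3(BJ)/def2-SVP, PBE0-D3(BJ)/def2-SVP//B3LYP-D3(BJ)/def2-SVP moves the barrier, counted from the reactant at its lowest located minimum, by 0.1 kcal/mol: the two values count as about the same; both barriers are in electronic energy in the gas phase. With that basis set again and a third functional, set against B3LYP-D3(BJ)/def2-SVP, ωB97X-D/def2-SVP//B3LYP-D3(BJ)/def2-SVP moves the barrier, counted from the reactant at its lowest located minimum, by 0.3 kcal/mol: the two values count as about the same; both barriers are in electronic energy in the gas phase.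

The step has a -46.3 kcal/mol reaction energy at B3LYP-D3(BJ)/def2-SVP in the gas phase, in electronic energy, between the minima at the two ends of the path. The path shows a -53.4 kcal/mol reaction energy at ωB97M-V/def2-TZVP//B3LYP-D3(BJ)/def2-SVP in the gas phase, in electronic energy, between the minima at the two ends of the path.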